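Start with the groups on the left side of this reaction: `C[c:6]1[n:1][n:8][n:2](-c2ccc(-c3cccc(Cl)c3)cc2)[n:3]1>>C[C:6]#[N+:3][N-:2]c1ccc(-c2cccc(Cl)c2)cc1.[N:1]#[N:8]`. The ring there has five atoms, one carbon and four nitrogens, so you are looking at a tetrazole. What sits on it? C6 carries a methyl group. N2 carries an aryl group: a benzene ring, substituted para, that leads on to a second benzene ring with a chlorine meta to the link. The other three ring atoms, N1, N8 and N3, carry no group at all. Next to C6 stand N1 and N3; next to N2 stand N8 and N3. So N3 lies between the two substituted atoms, and N1 and N8 form the bare edge of the ring.

Now, what leaves? The right side shows dinitrogen, built from N1 and N8. To set that pair free, two ring bonds must go: C6-N1 breaks and N2-N8 breaks. What is left of the ring? An open chain runs from the methyl group through C6 and N3 to N2, and on to the aryl group. As drawn, C6 and N3 share a triple bond in that chain, N3 bears a formal plus charge and N2 a formal minus charge. Chemists call such a fragment a nitrile imine. N8 and N1 share a triple bond in the dinitrogen.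

Which parts stay untouched? The methyl group stays on C6, the aryl group stays on N2, and N2 and N3 stay joined to each other. Count the nitrogens on the right: two in the dinitrogen and two in the chain, the same four as in the ring. One ring gives two molecules.

How high is the saddle point on this path? Each number in a solvent rests on single points at the gas-phase geometries, in electronic energy at B3LYP-D3(BJ)/def2-SVP, and is set against the gas phase; the barrier is counted from the minimum at the reactant end of the path; up to 0.5 kcal/mol counts as about the same. For the ring opening to these two products, the calculation finds a barrier of 38.7 kcal/mol in the gas phase. For acetonitrile, the conductor-like model raises the barrier by 0.9 kcal/mol; SMD raises it by 1.7 kcal/mol. For toluene, the conductor-like model raises the barrier by 0.6 kcal/mol; SMD raises it by 1.3 kcal/mol. Between the two solvents in the conductor-like model the barrier differs by 0.3 kcal/mol, which counts as about the same. Charges are IAO charges. The labelled atoms are the five ring atoms as drawn, C6, N1, N8, N2 and N3: C6-N1 and N2-N8 break, while C6-N3 and N8-N1 gain bond order. The labelled atoms bear 0.50 e less charge, whatever its sign, at the transition state than at the reactant end of the path. In every 100 steps computed alike whose labelled atoms bear over 0.10 e less charge, signs aside, at the transition state, acetonitrile in the conductor-like model lowers the barrier in 31, raises it in 34 and leaves it about the same in 35: this step belongs to the 34 with the higher barrier; in SMD acetonitrile raises this step's barrier.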